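`N/N=[C:8](/N)[CH:1](O)[C-:4]=[NH2+:2]`

Notes to self on a carbon shift. C8-C4 forms and C8-C1 breaks. That is the whole skeleton change: the carbon C8, which carries an amino group and the hydrazone nitrogen, leaves C1 and ends up on the neighbouring C4.

The reaction with labels is `N/N=[C:8](/N)[CH:1](O)[C-:4]=[NH2+:2]>>N/N=[C:8](N)\[C:4]([NH2:2])=[CH:1]\O`. In the reactant `N/N=[C:8](/N)[CH:1](O)[C-:4]=[NH2+:2]`, C1 holds a hydrogen, a hydroxyl group, C8 and C4. C4 is drawn with a formal negative charge and a double bond to N2, and N2 is drawn with the formal positive charge. In the product `N/N=[C:8](N)\[C:4]([NH2:2])=[CH:1]\O` both formal charges are gone. C4-N2 drops to a single bond, so N2 is a plain amino nitrogen there. C4-C1 rises to a double bond, with the hydroxyl group still on C1 and the amino group N2 on C4.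

At the saddle point the reacting atoms C1, C4 and C8 form a ring of three atoms. C8 is the migrating atom, C1 the atom it leaves, C4 the atom it goes to. No hydrogen moves in this step; the hydrogen count on N2 and on C1 is the same on both sides.

Questions to keep in mind. How high is the barrier for this shift? How much does that number move when the energy is taken at another level on the same set of structures? Which way does each change of level push it?

The convention comes before any energy: the level is B3LYP-D3(BJ)/def2-SVP in the gas phase and the energies are given in electronic energy, unless something else is named; a barrier is counted from the minimum at the reactant end of the path. The saddle point and the minima on both sides were optimised there, and the other levels are single points on those structures.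

Shifts come next, level by level. For the same method with the dispersion term left out, the calculation says that going from B3LYP-D3(BJ)/def2-SVP to B3LYP/def2-SVP//B3LYP-D3(BJ)/def2-SVP, in electronic energy in the gas phase, moves the barrier, counted from the minimum at the reactant end of the path, by 0.3 kcal/mol, which counts as about the same. For the next level on my list, the calculation says that going from B3LYP-D3(BJ)/def2-SVP to M06-2X/def2-TZVP//B3LYP-D3(BJ)/def2-SVP, in electronic energy in the gas phase, raises the barrier, counted from the minimum at the reactant end of the path, by 1.7 kcal/mol. For the remaining level, it says that going from B3LYP-D3(BJ)/def2-SVP to ωB97M-V/def2-TZVP//B3LYP-D3(BJ)/def2-SVP, in electronic energy in the gas phase, raises the barrier, counted from the minimum at the reactant end of the path, by 3.6 kcal/mol.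

Now the barriers themselves, in that same order. According to the calculation, keeping the structures of the saddle point and of the minima on both sides as B3LYP-D3(BJ)/def2-SVP gave them, the barrier in electronic energy above the minimum at the reactant end of the path in the gas phase is 23.9 kcal/mol at B3LYP-D3(BJ)/def2-SVP, 24.2 kcal/mol at B3LYP/def2-SVP, 25.6 kcal/mol at M06-2X/def2-TZVP and 27.4 kcal/mol at ωB97M-V/def2-TZVP.

Reaction energies get their own paragraph. At the level of the geometries the calculation gives a -34.2 kcal/mol reaction energy in electronic energy between the minima at the two ends of the path at B3LYP-D3(BJ)/def2-SVP in the gas phase. With the dispersion term left out it gives a -33.8 kcal/mol reaction energy in electronic energy between the minima at the two ends of the path at B3LYP/def2-SVP//B3LYP-D3(BJ)/def2-SVP in the gas phase. Then comes a -31.0 kcal/mol reaction energy in electronic energy between the minima at the two ends of the path at M06-2X/def2-TZVP//B3LYP-D3(BJ)/def2-SVP in the gas phase. The remaining value from the calculation is a -29.0 kcal/mol reaction energy in electronic energy between the minima at the two ends of the path at ωB97M-V/def2-TZVP//B3LYP-D3(BJ)/def2-SVP in the gas phase.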